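Two bonds have to change in `C[C@:2]1([CH:7]=O)[CH:1]=[CH:8][CH:4]=[C:5]1Br>>C[C:2]1=[CH:1][CH:8]=[CH:4][C@@:5]1(Br)[CH:7]=O`: C7-C5 forms and C7-C2 breaks. As drawn, from left to right, this step is a [1,5]-sigmatropic shift of an acyl group around a cyclopentadiene ring. C7 is the carbon of the formyl group, and it starts on C2, which also carries the methyl group. It ends on C5, which also carries the bromine. C2 and C5 are neighbours in the ring, so the formyl group moves across one ring bond. The double bonds have to shift as well: C2-C1 and C4-C8 rise to double bonds, while C5-C4 and C8-C1 drop to single bonds.

A chemist planning around this shift wants one figure for its barrier. How high is the saddle point between these two isomers? And what happens to that figure as each kind of energy takes over from the one before?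

One convention comes first: unless something else is named, barriers are counted from the reactant at its lowest located minimum and given in electronic energy, in the gas phase, at ωB97M-V/def2-TZVP//B3LYP-D3(BJ)/def2-SVP. Starting from the bare electronic energy, the calculation gives a barrier of 16.8 kcal/mol in electronic energy above the reactant at its lowest located minimum at ωB97M-V/def2-TZVP//B3LYP-D3(BJ)/def2-SVP in the gas phase. Next on the ladder stands a barrier of 15.8 kcal/mol in electronic energy with zero-point energy above the reactant at its lowest located minimum at ωB97M-V/def2-TZVP//B3LYP-D3(BJ)/def2-SVP in the gas phase.

The enthalpy of activation is the difference in enthalpy between the saddle point and the reactant, the heat a molecule must take up to reach that point at constant pressure. For this shift, the computed figure is a barrier of 15.5 kcal/mol in enthalpy above the reactant at its lowest located minimum at ωB97M-V/def2-TZVP//B3LYP-D3(BJ)/def2-SVP in the gas phase. Seen as a shift between kinds of energy, the barrier, counted from the reactant at its lowest located minimum, falls by 1.3 kcal/mol when enthalpy takes the place of electronic energy at B3LYP-D3(BJ)/def2-SVP in the gas phase.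

Free energy is the next rung, with a barrier of 16.6 kcal/mol in free energy (harmonic, 1 atm) above the reactant at its lowest located minimum at ωB97M-V/def2-TZVP//B3LYP-D3(BJ)/def2-SVP in the gas phase. As a shift, the barrier, counted from the reactant at its lowest located minimum, moves by 0.2 kcal/mol when free energy (harmonic, 1 atm) takes the place of electronic energy at B3LYP-D3(BJ)/def2-SVP in the gas phase: the two values count as about the same. The treatment of the low modes is a further choice, and it brings a barrier of 16.3 kcal/mol in free energy (low modes after Grimme, 1 atm) above the reactant at its lowest located minimum at ωB97M-V/def2-TZVP//B3LYP-D3(BJ)/def2-SVP in the gas phase. Here too the shift can be stated: the barrier, counted from the reactant at its lowest located minimum, moves by 0.5 kcal/mol when free energy (low modes after Grimme, 1 atm) takes the place of electronic energy at B3LYP-D3(BJ)/def2-SVP in the gas phase: the two values count as about the same. The standard state is the last choice on the ladder, and the calculation has a barrier of 16.6 kcal/mol in free energy (harmonic, 1 M) above the reactant at its lowest located minimum at ωB97M-V/def2-TZVP//B3LYP-D3(BJ)/def2-SVP in the gas phase. Its partner on the same rung is a barrier of 16.3 kcal/mol in free energy (low modes after Grimme, 1 M) above the reactant at its lowest located minimum at ωB97M-V/def2-TZVP//B3LYP-D3(BJ)/def2-SVP in the gas phase.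

The step ends at `CC1=CC=C[C@@]1(Br)C=O`. It has a reaction energy of 0.7 kcal/mol in electronic energy between the minima at the two ends of the path at B3LYP-D3(BJ)/def2-SVP in the gas phase. It also has a reaction energy of 0.7 kcal/mol in electronic energy between the minima at the two ends of the path at ωB97M-V/def2-TZVP//B3LYP-D3(BJ)/def2-SVP in the gas phase.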